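Let us put the two reactants side by side on the board, `C[C:8]#[N:7]` and `C#[C:5][NH2:9]`, and read what sits where. In the nitrile, C8 carries a methyl group and is triply bonded to N7, which has nothing else on it. In the second molecule, C5 is one carbon of a terminal alkyne and bears the amino nitrogen N9 with its two hydrogens. The product is a single molecule, `C#[C:5]/[N:7]=[C:8](/C)[NH2:9]`.

Now we compare the drawings. C8-N9 forms, so the amino group ends up on the carbon that has the methyl group. N7-C5 forms, so the alkyne is now attached to the former nitrile nitrogen. N9-C5 breaks. The triple bond of the alkyne is drawn the same on both sides, while the triple bond between C8 and N7 is drawn as a double bond in the product. The four reacting atoms, C8, N7, C5 and N9, make up a ring of four at the saddle point.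

What would one say from the structures alone? A forecaster who saw only the drawings reasoned that the lone pair on N9 makes that nitrogen the nucleophile. It reasoned that C8 is the natural electrophile, since N7 polarises the cyano group. The forecaster expected the attack of N9 on C8 to be the more advanced of the two new bonds at the saddle point. It thought that N7 would become nucleophilic only once the triple bond has bent, and that C5 should be a hard carbon to attack. The bond from N7 to C5 was therefore expected to be the longer contact. For the height, the forecaster argued that a four-membered cyclic arrangement with a strong bond breaking and a triple bond bending should be costly, and that the polar arrangement would help only weakly.

Now the geometry of the saddle point. The calculation gives lengths of 1.87 Å for C8-N9 and 1.64 Å for N7-C5 and 1.49 Å for N9-C5 at the transition state. On the contact between the amino nitrogen and the nitrile carbon: the forecast of 1.75 Å for C8-N9 came out 0.12 Å too short, which counts as a hit. On the contact between the nitrile nitrogen and the alkyne carbon: the forecast of 2.05 Å for N7-C5 came out 0.41 Å too long.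

Lengths of different bonds are awkward to set against each other, so we turn to bond orders, and we fix the terms: charges are IAO charges and bond orders are Wiberg bond orders in the IAO basis, at B3LYP-D3(BJ)/def2-SVP on the data set's geometries. On how far each new bond has come: C8-N9 has made 40% of its change in bond order at the transition state, and N7-C5 has made 55% of its change in bond order. On these two bonds: the blind forecast that C8-N9 would be further along than N7-C5 at the transition state has the numbers leaning against it: they put N7-C5 ahead, though not by enough on every measure for a firm call. For the breaking bond, N9-C5 has made 24% of its change in bond order at the transition state. On C5, where one nitrogen replaces the other: at the transition state, N7-C5 is further along than N9-C5. Averaged over the ring, the three forming and breaking bonds have made 40% of their change in bond order on average at the transition state, and the transition state is early. The nitrile bond itself shows a C8-N7 bond order of 2.16 at the transition state.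

Which atoms of the ring carry charge at this geometry? The calculation puts -0.40 e on N9 and 0.24 e on C8.

How high is all this? One word on conventions: barriers are counted from the separate reactants, each as the data set optimised it on its own; unless something else is named they are given in electronic energy, in the gas phase, at B3LYP-D3/TZVP. The saddle point and the energies, at B3LYP-D3/TZVP, come from the RGD1 data set, which assigned the saddle point to this reaction with a trained classifier and reports no path followed from it at a DFT level; ours, on the data set's geometries, are the bond orders and charges, at B3LYP-D3(BJ)/def2-SVP. The calculation gives a barrier of 66.8 kcal/mol in electronic energy at B3LYP-D3/TZVP in the gas phase (above the separate reactants, each as the data set optimised it on its own). On the height: the blind forecast of 45.0 kcal/mol for the barrier in electronic energy at B3LYP-D3/TZVP in the gas phase (above the separate reactants, each as the data set optimised it on its own) came out 21.8 kcal/mol too low. Comparing the two sides, the calculation gives a reaction energy of -17.5 kcal/mol in electronic energy at B3LYP-D3/TZVP in the gas phase (between the molecules of the two sides, each as the data set optimised it on its own). For the back reaction we have a reverse barrier in electronic energy at B3LYP-D3/TZVP in the gas phase (above the product as the data set optimised it on its own) that comes to 84.2 kcal/mol.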